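Question: for the addition of `[CH2:5]=[O:6]` to `[H]/N=[C:9](/C)[NH:2]C#N` that yields `[H]/N=C(/C)OCNC#N`, which bonds change, and how does the computed barrier differ between the levels of theory applied to it?

Answer. Two bonds have to be made: C5-N2 forms and C9-O6 forms. One bond, N2-C9, breaks. The carbonyl bond C5-O6 drops to a single bond. Read off the drawn structures, the carbon and the oxygen of the aldehyde end up between N2 and C9: in the product O6 is bonded to C9, C5 is bonded to N2, and the cyano group stays on N2, while the methyl group and the imine nitrogen stay on C9. The labelled reaction is `[O:6]=[CH2:5].[H]/N=[C:9](/C)[NH:2]C#N>>[H]/N=[C:9](/C)[O:6][CH2:5][NH:2]C#N`. At the saddle point the reacting atoms N2, C5, O6 and C9 form a ring of four atoms.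

Before any energy, the convention: the level is B3LYP-D3(BJ)/def2-SVP in the gas phase and the energies are given in electronic energy, unless something else is named; a barrier is counted from the separated molecules. The other levels are single points on those same optimised structures of saddle point and minima.

What remains open is a matter of numbers. How high is the barrier for this four-membered saddle point? What does leaving the geometry's own level do to it?

The shifts come before the barriers. For the same functional name taken alone, in electronic energy in the gas phase, the change from B3LYP-D3(BJ)/def2-SVP to B3LYP/def2-SVP//B3LYP-D3(BJ)/def2-SVP raises the barrier, counted from the separated molecules, by 4.8 kcal/mol. For the remaining level, in electronic energy in the gas phase, the change from B3LYP-D3(BJ)/def2-SVP to ωB97M-V/def2-TZVP//B3LYP-D3(BJ)/def2-SVP raises the barrier, counted from the separated molecules, by 4.8 kcal/mol.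

Now the barriers themselves, in the same order of levels: keeping the structures of the saddle point and of the minima on both sides as B3LYP-D3(BJ)/def2-SVP gave them, the barrier in electronic energy above the separated molecules in the gas phase is 43.4 kcal/mol at B3LYP-D3(BJ)/def2-SVP, 48.2 kcal/mol at B3LYP/def2-SVP and 48.3 kcal/mol at ωB97M-V/def2-TZVP.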